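Which end of the nitrile oxide bonds to which carbon of the alkene here, and how high is the barrier each way round?

Start with what the drawings show. In `C[C:6]#[N+:5][O-:8]` the carbon C6 carries a methyl group, N5 stands in the middle of the chain, and O8 closes it at the other end with no substituent on it. In `CC(C)/[CH:1]=[CH:7]/[N+](=O)[O-]` the double bond joins C1 and C7: C1 carries the isopropyl group and C7 carries the nitro group. The two ends of the dipole, C6 and O8, must each find a partner on the alkene, and there are two ways to pair them.

Each way closes a ring of five atoms, made of C6, N5, O8 and both alkene carbons, and in each C1-C7 drops to a single bond and C6-N5 drops to a double bond. The nitro-bearing carbon at oxygen path forms C6-C1 and O8-C7 and gives `C[C:6]1=[N:5][O:8][C@@H:7]([N+](=O)[O-])[C@@H:1]1C(C)C`. The nitro-bearing carbon at carbon path forms C6-C7 and O8-C1 and gives `C[C:6]1=[N:5][O:8][C@H:1](C(C)C)[C@H:7]1[N+](=O)[O-]`. The nitro group thus stands next to O8 in the one product and next to C6 in the other, and the isopropyl group takes the opposite place.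

What should one expect from these structures alone? The forecaster reasoned that the nitro group would pull density out of the alkene and would leave C1 as the site wanting a nucleophilic partner. It thought that O8 would be the nucleophilic end of the dipole and that C6 would be the electrophilic end. The forecaster argued that O8 on C1 and C6 on C7 would be the natural pairing. It expected that the reverse pairing would be a poor one with a raised barrier. The forecaster reasoned that the isopropyl group would do best beside the slender oxygen end. It judged that these two effects would reinforce each other. The forecaster expected that the nitro-bearing carbon at carbon path would have the lower barrier, and that a clear gap would separate the two paths.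

Barriers are counted from the separated molecules; unless something else is named they are given in electronic energy, in the gas phase, at ωB97M-V/def2-TZVP//B3LYP-D3(BJ)/def2-SVP. The blind forecast that the nitro-bearing carbon at carbon path would have the lower barrier holds: the barrier in electronic energy above the separated molecules at ωB97M-V/def2-TZVP//B3LYP-D3(BJ)/def2-SVP in the gas phase on the nitro-bearing carbon at oxygen path, 12.8 kcal/mol, is higher than that on the nitro-bearing carbon at carbon path, 10.0 kcal/mol. As for the width of the gap, the blind forecast of 3.0 kcal/mol for the gap by which the nitro-bearing carbon at carbon path would lie below the other, both barriers taken in electronic energy above the separated molecules at ωB97M-V/def2-TZVP//B3LYP-D3(BJ)/def2-SVP in the gas phase, came out 0.2 kcal/mol too large, which counts as a hit.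

The nitro-bearing carbon at carbon path is favoured over the nitro-bearing carbon at oxygen path, of the paths computed, and the barrier in electronic energy above the separated molecules at ωB97M-V/def2-TZVP//B3LYP-D3(BJ)/def2-SVP in the gas phase of the nitro-bearing carbon at carbon path lies 2.8 kcal/mol below that of the nitro-bearing carbon at oxygen path.

Now to the two transition states. By bond order is meant the Wiberg bond order in the IAO basis, by charge the IAO charge, at B3LYP-D3(BJ)/def2-SVP. In both of them the reacting atoms form a ring of five atoms. On their place along the path, the transition state is early in both paths. Set side by side, the two paths are about the same in the mean share of their change in bond order that the two forming bonds have made and the charge on C6, all at the transition state.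

Next comes the balance between the two forming bonds, where the synchronicity at the transition state of the nitro-bearing carbon at oxygen path, 0.75, is smaller than that at the transition state of the nitro-bearing carbon at carbon path, 0.95. For the pair on the nitro-bearing carbon at carbon path, O8-C1 and C6-C7 are about equally far along at the transition state of the nitro-bearing carbon at carbon path.

The oxygen end of the dipole is the next place to look: the charge on O8 at the transition state of the nitro-bearing carbon at carbon path, -0.32 e, is more negative than that at the transition state of the nitro-bearing carbon at oxygen path, -0.29 e. The alkene carbons come after it, with a charge of -0.13 e on C1 at the transition state of the nitro-bearing carbon at oxygen path and a charge of -0.09 e on C7. The same two atoms appear with a charge of -0.15 e on C7 at the transition state of the nitro-bearing carbon at carbon path and a charge of -0.05 e on C1.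

The two products have their own comparison: the reaction energy in electronic energy between the separate, relaxed molecules of the two sides at ωB97M-V/def2-TZVP//B3LYP-D3(BJ)/def2-SVP in the gas phase on the nitro-bearing carbon at carbon path, -48.2 kcal/mol, is higher than that on the nitro-bearing carbon at oxygen path, -49.9 kcal/mol. Finally, for the barriers once more, the barrier in electronic energy above the separated molecules at B3LYP-D3(BJ)/def2-SVP in the gas phase on the nitro-bearing carbon at carbon path, 5.5 kcal/mol, is lower than that on the nitro-bearing carbon at oxygen path, 8.1 kcal/mol.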